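Let us begin with what the forecaster had on the board and what it lacked. It had the two drawn molecules, the product, the list of bonds that change, the level and the medium. It had no energy, no length and no bond order from the calculation.

We draw the reaction once: `Cl[C:7]#[N+:4][O-:2].CC(=O)/[CH:1]=[CH:8]/N(C)C>>CC(=O)[C@@H:1]1[O:2][N:4]=[C:7](Cl)[C@H:8]1N(C)C`. For the names, partner A is `[O-:2][N+:4]#[C:7]Cl`, which bears O2, N4 and C7, and partner B is `CC(=O)/[CH:1]=[CH:8]/N(C)C`, which bears C1 and C8. In partner A the chlorine sits on C7, and C7, N4 and O2 stand in a row. In partner B the acetyl group sits on C1 and the dimethylamino group on C8. C7-C8 forms and O2-C1 forms, so a ring closes. The product ring, as drawn, has five atoms.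

Now the forecast. The forecaster reasoned that the dimethylamino group pushes electron density into the double bond and that the acetyl group pulls it out. It thought that C7 is the electrophilic end of the dipole and that O2 is the nucleophilic end. The forecaster judged that joining C7 to the amino-bearing carbon and O2 to the acyl-bearing carbon would leave the strongest orbital pairing not fully used. It reasoned that the dipole is small and reactive and that the alkene is polarizable, so the climb should stay moderate all the same. The forecaster argued that bringing two molecules together in the gas phase would add an entropy cost to the free energy. For the geometry, the forecaster expected the carbon-carbon contact to be the shorter of the two. It expected both contacts to be long against the product, and it thought that the two molecules would be only slightly distorted, so the saddle point should come early.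

We turn to the optimised saddle point, where the reacting atoms form a ring of five atoms and the acetyl carbonyl group lies s-cis to the reacting double bond. We look at the carbon-carbon contact and find a C7-C8 distance of 2.18 Å at the transition state. The forecast of 2.15 Å for C7-C8 came out 0.03 Å too short, which counts as a hit. For the contact to oxygen the geometry has an O2-C1 distance of 2.30 Å. On that length, the forecast of 2.45 Å for O2-C1 came out 0.15 Å too long, which counts as a hit.

How far along are these bonds? A word on definitions is needed here: the charges are IAO charges and the bond orders are of Wiberg's kind, in the IAO basis, at B3LYP-D3(BJ)/def2-SVP. Bond by bond, C7-C8 has covered 33% of the way to its product bond order at the transition state, and O2-C1 has covered 25% of the way to its product bond order. As to where the saddle point lies on the path, the blind forecast that the transition state would be early holds: the saddle point is early.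

That leaves the height. Our convention: the level is ωB97X-D/def2-TZVP//B3LYP-D3(BJ)/def2-SVP in the gas phase and the energies are given in free energy (low modes after Grimme, 1 M), unless something else is named; a barrier is counted from the separated molecules. The calculation gives a 27.9 kcal/mol barrier in free energy (low modes after Grimme, 1 M) above the separated molecules at ωB97X-D/def2-TZVP//B3LYP-D3(BJ)/def2-SVP in the gas phase. For the height, then, the blind forecast of 23.0 kcal/mol for the barrier in free energy (low modes after Grimme, 1 M) above the separated molecules at ωB97X-D/def2-TZVP//B3LYP-D3(BJ)/def2-SVP in the gas phase came out 4.9 kcal/mol too low.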